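The bromo member: `O=[C:2]=[C:3](Br)Br.C[C:7]#[CH:1]>>C[C:7]1=[CH:1][C:3](Br)(Br)[C:2]1=O`. The cyanomethyl member: `N#CC[C:3](CC#N)=[C:2]=O.C[C:7]#[CH:1]>>C[C:7]1=[CH:1][C:3](CC#N)(CC#N)[C:2]1=O`. As drawn, from left to right, either reaction is a [2+2] cycloaddition of a ketene with an alkyne to a cyclobutenone.

Same in both: the alkyne is propyne, with its methyl group on C7 and its hydrogen on C1, and the other partner is a ketene, with C2 as the central carbon, bonded to oxygen, and C3 as the carbon at its end. The bond changes are the same too. Two bonds form, C3-C1 and C2-C7, and no bond is drawn as breaking. C3-C2 drops to a single bond. C7-C1 is a triple bond in the alkyne and a double bond in the product.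

What differs is the pair of groups on C3. In the bromo member, the ketene carries two bromine atoms there. In the cyanomethyl member, it carries two cyanomethyl groups, each bonded to C3 through its methylene carbon, with the cyano group sitting on that methylene carbon. The varied group stands directly on a reacting atom: C3 takes on the new bond to C1.

Each product is a cyclobutenone, a four-membered carbon ring with a ketone. Around the ring the atoms run C2, C7, C1, C3, with the ketone oxygen on C2, the methyl group on C7 and the ring double bond at C7-C1. C3 holds both bromine atoms in the bromo member's product and both cyanomethyl groups in the cyanomethyl member's.

At 1.0 kcal/mol or less a gap counts as too close to call; electronic energy and the gas phase hold for every barrier here; both levels are asked on one set of geometries, optimised at B3LYP-D3(BJ)/def2-SVP; either member's barrier starts from the separated molecules. At M06-2X/def2-TZVP one finds a barrier of 23.8 kcal/mol for the bromo member and of 26.1 kcal/mol for the cyanomethyl member, a gap of 2.3 kcal/mol with the bromo member as the lower. At ωB97M-V/def2-TZVP the barrier is 23.1 kcal/mol for the bromo member and 24.8 kcal/mol for the cyanomethyl member, a gap of 1.7 kcal/mol with the bromo member as the lower. With the change of level the bromo member's barrier moves by -0.7 kcal/mol and the cyanomethyl member's by -1.3 kcal/mol; the gap between the two, counted as the cyanomethyl member's barrier less the bromo member's, changes from +2.3 kcal/mol to +1.7 kcal/mol, by 0.6 kcal/mol. For the 68 pairs counted in this class, which 57 reactions make up, the same change of level moves a barrier by 0.6 kcal/mol in the median and a pair's gap by 0.5 kcal/mol, sizes without sign; eight of ten gaps move by 1.2 kcal/mol or less; of the 56 pairs whose gap is called at M06-2X/def2-TZVP, the order is kept at ωB97M-V/def2-TZVP by 56, turned round by none and too close to call for none; the count holds this pair too. Where a further pair of the class comes in, the gap at ωB97M-V/def2-TZVP is estimated as the gap at M06-2X/def2-TZVP, plus or minus 1.2 kcal/mol in eight cases of ten; the barriers themselves move somewhat further: 0.6 kcal/mol in the median against 0.5 kcal/mol, less than twice as far; these numbers are on the change of level alone, not on how true either level is. For this pair the gap's move is 0.6 kcal/mol: within the 1.2 kcal/mol of eight in ten; the pair's order holds: the bromo member has the lower barrier at M06-2X/def2-TZVP and at ωB97M-V/def2-TZVP.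

How often such an estimate holds was counted on some computed cases of the class; for further cases it may hold less often.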